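Bonds to sort out, by label, in `C/[C:4](O)=[C:3](\N)[CH:8]=[O:9]>>C[C:4]1(O)[O:9][CH:8]=[C:3]1N`: C4-O9, C4-C3, C3-C8 and C8-O9. The steps classed with this one are steps that start from one molecule, taken from a public data set and computed anew; they share one pattern of bonds with it: a carbon-oxygen bond forms, a carbon-carbon single bond becomes a double bond, a carbon-carbon double bond becomes a single bond and a carbon-oxygen double bond becomes a single bond. The sorting looks at the changing bonds and at which of them share an atom, at nothing beyond in the molecule; the members hold up to 9 non-hydrogen atoms. Now this particular molecule. The reactant is a single open chain with no ring in it, an enol that also carries an aldehyde group. C4 bears a methyl group and a hydroxyl group and is double-bonded to C3. C3 bears an amino group and the aldehyde carbon C8, and C8 bears one hydrogen and the double-bonded oxygen O9. As drawn, the methyl and amino groups stand on the same side of the C4-C3 double bond, and the hydroxyl and aldehyde groups stand on the other side. The one new bond is C4-O9: the aldehyde oxygen joins the carbon that bears the methyl and hydroxyl groups. C4-C3 drops to a single bond. C3-C8 rises to a double bond. C8-O9 drops to a single bond. At the saddle point the reacting atoms form a ring of four atoms. The product is a four-membered ring of C4, O9, C8 and C3, with oxygen as its one heteroatom. In it, C4 bears the methyl and hydroxyl groups beside the ring oxygen, C3 bears the amino group, and C8 bears its hydrogen. Electronic energies in the gas phase, barriers from the minimum at the reactant end of the path; both levels on geometries from B3LYP-D3(BJ)/def2-SVP. This step's barrier reads 54.7 kcal/mol at M06-2X/def2-TZVP and 52.3 kcal/mol at ωB97M-V/def2-TZVP, a move by -2.4 kcal/mol. For that change the class's median is -2.5 kcal/mol over 123 steps computed alike; eight of ten lie between -3.0 kcal/mol and -2.0 kcal/mol; this step lies inside that span. For a next step computed alike expect the barrier at ωB97M-V/def2-TZVP within 0.5 kcal/mol of its barrier at M06-2X/def2-TZVP plus the class's median: the sum lay that near in eight of ten or more of the steps counted. With nothing added this step's barriers at M06-2X/def2-TZVP and at ωB97M-V/def2-TZVP lie 2.4 kcal/mol apart; the class's median added gives a sum of 52.2 kcal/mol, 0.1 kcal/mol away: within the allowance. The 123 steps counted include this step.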